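Which bonds have to be made and which have to go when these two molecules combine: `N#C/[CH:1]=[CH:5]/[CH:2]=[CH2:9].CC1(C)CC(C)(C)[C:4]1=[S:6]>>CC1(C)CC(C)(C)[C:4]12[CH2:9][CH:2]=[CH:5][C@@H:1](C#N)[S:6]2`?

Two bonds have to be made, C9-C4 and C1-S6. Three double bonds each drop to a single bond: C4-S6, C9-C2 and C5-C1.

As drawn, from left to right, this step is a hetero-Diels-Alder reaction of a diene with a thiocarbonyl compound.

Start with the molecule on the left. The diene is an open chain of four carbons, with its double bonds at C5-C1 and C9-C2, joined through the single bond C2-C5. The cyano group stands on C1, which also carries one hydrogen. C9, at the other end of the chain, is a bare methylene end.

The thiocarbonyl compound is a four-membered carbon ring with a sulfur atom, S6, double-bonded to one ring carbon, C4. The two ring carbons beside C4 each carry two methyl groups.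

The product side holds one molecule, a spiro compound: a six-membered ring containing one sulfur atom shares a single carbon with a four-membered carbon ring. That shared carbon is C4. C2-C5 rises to a double bond, and it is the one double bond of the new ring. C1 is drawn in the product as a stereocentre with a defined configuration.

Energies, geometries and harmonic frequencies alike come from B3LYP-D3(BJ)/def2-SVP, gas phase; each reaction energy is the difference between the separate, relaxed molecules of the two sides: what the product side has, less what the reactant side has; in this class two molecules become one.

This step has an electronic reaction energy of -25.5 kcal/mol; with zero-point energy it stands at -21.1 kcal/mol: a correction of +4.4 kcal/mol.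

Every vibration keeps some energy even at absolute zero, its zero-point energy, and the correction is the change of that energy; one molecule made from two has more vibrations than the two had together.

Taking every class together, over 30,156 computed steps in which two molecules become one, none larger than 28 non-hydrogen atoms, the median correction is +4.5 kcal/mol, four in five from +3.4 kcal/mol to +5.6 kcal/mol; a step of an unknown class can go by the rule by the count of molecules: add 4.5 kcal/mol to its electronic reaction energy, with a margin of 1.1 kcal/mol. That margin comes from the classes counted, most of them cycloadditions, and holds less often outside them.

Among 160 counted steps of this class the median correction is +3.9 kcal/mol; +3.1 kcal/mol to +4.7 kcal/mol holds four in five; this step's own correction lies inside that range.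

The class's rule gives a further step's reaction energy with zero-point energy as its electronic reaction energy plus 3.9 kcal/mol, and its margin is 0.8 kcal/mol (how far that range reaches from its median: at least four in five of the counted steps stay within that margin); neither margin says how accurate a reaction energy is at this level: each measures the spread of the correction.

This step by the count of molecules: -21.0 kcal/mol, against -21.1 kcal/mol from the calculation, a gap of 0.1 kcal/mol, inside the count's margin of 1.1 kcal/mol.

Worked with the class's median, -25.5 kcal/mol plus 3.9 kcal/mol comes to -21.6 kcal/mol, which lies 0.5 kcal/mol from the computed -21.1 kcal/mol, inside the class's margin of 0.8 kcal/mol; the nearer estimate is the one by the count of molecules.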